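`C[N:8]1[C:3](=[O:6])[C:2](=[O:4])[CH:7]=[C:10]1F`

A: The ring as drawn has five members: N8, C3, C2, C7 and C10. N8 carries a methyl group and is bonded to C3 and C10. C3 and C2 are neighbouring carbonyl carbons, bearing O6 and O4. C7 carries one hydrogen, and C10 carries the fluorine.

B: And the whole step as drawn?

A: Here it is: `C[N:8]1[C:3](=[O:6])[C:2](=[O:4])[CH:7]=[C:10]1F>>C/[N:8]=[C:10](\F)[CH:7]=[C:2]=[O:4].[C-:3]#[O+:6]`

B: What name does it go by?

A: The step drawn here, read from left to right, is a loss of carbon monoxide from a pyrrole-2,3-dione to an imidoylketene.

B: Which bonds go?

A: Two bonds break, N8-C3 and C3-C2, and C3 leaves with O6. In the same step N8-C10 rises to a double bond, C7-C10 drops to a single bond, C2-C7 rises to a double bond, and C3-O6 rises to a triple bond.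

B: How high does the saddle point of that change stand? And how many different numbers can be called its barrier?

A: Start with the convention: barriers are counted from the reactant at its lowest located minimum; unless something else is named they are given in electronic energy, in the gas phase, at ωB97M-V/def2-TZVP//B3LYP-D3(BJ)/def2-SVP. The step has a barrier in electronic energy above the reactant at its lowest located minimum at ωB97M-V/def2-TZVP//B3LYP-D3(BJ)/def2-SVP in the gas phase that comes to 35.5 kcal/mol.

B: Now add the zero-point energy.

A: The step then shows a barrier in electronic energy with zero-point energy above the reactant at its lowest located minimum at ωB97M-V/def2-TZVP//B3LYP-D3(BJ)/def2-SVP in the gas phase that comes to 32.1 kcal/mol.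

B: What comes next, enthalpy?

A: Yes. The enthalpy of activation is the difference in enthalpy between the saddle point and the reactant. The saddle point has a barrier in enthalpy above the reactant at its lowest located minimum at ωB97M-V/def2-TZVP//B3LYP-D3(BJ)/def2-SVP in the gas phase that comes to 33.0 kcal/mol.

B: And free energy?

A: The step carries a barrier in free energy (harmonic, 1 atm) above the reactant at its lowest located minimum at ωB97M-V/def2-TZVP//B3LYP-D3(BJ)/def2-SVP in the gas phase that comes to 30.2 kcal/mol.

B: What about the treatment of the low modes?

A: Treated after Grimme, they give a barrier in free energy (low modes after Grimme, 1 atm) above the reactant at its lowest located minimum at ωB97M-V/def2-TZVP//B3LYP-D3(BJ)/def2-SVP in the gas phase that comes to 31.0 kcal/mol.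

B: Then the standard state. What happens when it is changed?

A: In the harmonic treatment the step has a barrier in free energy (harmonic, 1 M) above the reactant at its lowest located minimum at ωB97M-V/def2-TZVP//B3LYP-D3(BJ)/def2-SVP in the gas phase that comes to 30.2 kcal/mol. With the low modes after Grimme it has a barrier in free energy (low modes after Grimme, 1 M) above the reactant at its lowest located minimum at ωB97M-V/def2-TZVP//B3LYP-D3(BJ)/def2-SVP in the gas phase that comes to 31.0 kcal/mol.

B: From where is the count taken? The path has a minimum at its reactant end, and that is a starting point of its own. What does the count from there come to?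

A: The saddle point stands at a barrier in electronic energy above the minimum at the reactant end of the path at ωB97M-V/def2-TZVP//B3LYP-D3(BJ)/def2-SVP in the gas phase that comes to 35.5 kcal/mol.

B: And where does the step lead?

A: The step carries a reaction energy of 28.0 kcal/mol in electronic energy between the minima at the two ends of the path at B3LYP-D3(BJ)/def2-SVP in the gas phase. The calculation finds a reaction energy of 19.5 kcal/mol in electronic energy between the minima at the two ends of the path at ωB97M-V/def2-TZVP//B3LYP-D3(BJ)/def2-SVP in the gas phase.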